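`CCC[C:9]1=[CH:8][CH2:4][N:5]=[N:3][CH2:6]1`

Start with the drawing. A propyl chain sits on C9, the ring carbon that carries the double bond to C8. The other two carbons next to the reacting centres, C4 and C6, are plain ring carbons, and each is bonded to one nitrogen of the N3-N5 double bond. The ring has six atoms, and the whole change is `CCC[C:9]1=[CH:8][CH2:4][N:5]=[N:3][CH2:6]1>>CCC[C:9]([CH:8]=[CH2:4])=[CH2:6].[N:5]#[N:3]`. Two bonds break, C4-N5 and C6-N3, and the ring opens to the diene `[CH2:4]=[CH:8][C:9](=[CH2:6])CCC` and dinitrogen, `[N:5]#[N:3]`. In the same step C8-C9 drops to a single bond, C4-C8 and C9-C6 rise to double bonds, and N3-N5 rises to a triple bond.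

One would expect the two lost carbon-nitrogen single bonds to be repaid by a conjugated diene and by the very strong triple bond of dinitrogen. The forecaster reasoned that this gain would easily outweigh the loss. The forecaster thought rings of this kind fragile and quick to shed nitrogen. It expected a highly synchronous transition state that the growing triple bond would already stabilise. It reasoned that both breaking bonds would stretch cheaply because they sat beside double bonds. The propyl group should have almost no effect on those two bonds.

Now for numbers: energies are given in electronic energy at ωB97M-V/def2-TZVP//B3LYP-D3(BJ)/def2-SVP in the gas phase, unless something else is named, and a barrier is counted from the reactant at its lowest located minimum. For the saddle point, the calculation has a barrier of 13.8 kcal/mol in electronic energy above the reactant at its lowest located minimum at ωB97M-V/def2-TZVP//B3LYP-D3(BJ)/def2-SVP in the gas phase. The blind forecast of 30.0 kcal/mol for the barrier in electronic energy above the reactant at its lowest located minimum at ωB97M-V/def2-TZVP//B3LYP-D3(BJ)/def2-SVP in the gas phase was 16.2 kcal/mol too high. As for the overall balance of the step, the calculation arrives at a reaction energy in electronic energy between the separate, relaxed molecules of the two sides at ωB97M-V/def2-TZVP//B3LYP-D3(BJ)/def2-SVP in the gas phase that comes to -35.4 kcal/mol. The blind forecast of -45.0 kcal/mol for the reaction energy in electronic energy between the separate, relaxed molecules of the two sides at ωB97M-V/def2-TZVP//B3LYP-D3(BJ)/def2-SVP in the gas phase was 9.6 kcal/mol too low.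

A chemist planning a reaction may want a different kind of energy for that same saddle point. With zero-point energy included, the figure is a barrier of 12.0 kcal/mol in electronic energy with zero-point energy above the reactant at its lowest located minimum at ωB97M-V/def2-TZVP//B3LYP-D3(BJ)/def2-SVP in the gas phase. Enthalpy comes next, with a barrier of 12.2 kcal/mol in enthalpy above the reactant at its lowest located minimum at ωB97M-V/def2-TZVP//B3LYP-D3(BJ)/def2-SVP in the gas phase. Free energy is the next stop, at a barrier of 11.8 kcal/mol in free energy (harmonic, 1 atm) above the reactant at its lowest located minimum at ωB97M-V/def2-TZVP//B3LYP-D3(BJ)/def2-SVP in the gas phase. Going from electronic energy to free energy (harmonic, 1 atm) at B3LYP-D3(BJ)/def2-SVP in the gas phase lowers the barrier, counted from the reactant at its lowest located minimum, by 2.0 kcal/mol. Giving the low modes their own treatment brings us to a barrier of 11.8 kcal/mol in free energy (low modes after Grimme, 1 atm) above the reactant at its lowest located minimum at ωB97M-V/def2-TZVP//B3LYP-D3(BJ)/def2-SVP in the gas phase.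

The standard state of a dissolved species is the reference concentration at which its free energy is counted. On that footing, the harmonic treatment has a barrier of 11.8 kcal/mol in free energy (harmonic, 1 M) above the reactant at its lowest located minimum at ωB97M-V/def2-TZVP//B3LYP-D3(BJ)/def2-SVP in the gas phase. The treatment of the low modes has a barrier of 11.8 kcal/mol in free energy (low modes after Grimme, 1 M) above the reactant at its lowest located minimum at ωB97M-V/def2-TZVP//B3LYP-D3(BJ)/def2-SVP in the gas phase.

That leaves the starting point of the count. The reactant is one molecule, so there are no partners to separate. The minimum at the reactant end of the path is a starting point of its own. Counted from there, the calculation has a barrier of 13.6 kcal/mol in electronic energy above the minimum at the reactant end of the path at ωB97M-V/def2-TZVP//B3LYP-D3(BJ)/def2-SVP in the gas phase.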